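What could the forecaster see? The drawn structures and the bonds that change. What could it not see? Any number at all: no length, no charge, no energy. The drawing is this: `C[N:5](C)C.C=CC[CH2:1][Br:8]>>C=CC[CH2:1][N+:5](C)(C)C.[Br-:8]`. As drawn, from left to right, this step is a Menshutkin reaction (an amine with an alkyl halide). Partner A is `C[N:5](C)C`, which bears N5, and partner B is `C=CC[CH2:1][Br:8]`, which bears C1 and Br8.

What can be read off the drawing without help? N5 carries three methyl groups and no formal charge. C1 is a methylene carbon that bears Br8, and one methylene group stands between C1 and a terminal carbon-carbon double bond. Two bonds change: N5-C1 forms and C1-Br8 breaks. Two neutral molecules go in, and a cation that holds N5 and a bromide anion come out. The drawing says nothing about how high the barrier stands, how long the two bonds are at the transition state, or what that transition state looks like. Each of those questions needs its own number.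

The forecaster reasoned from the structures alone. It expected N5 to reach C1 from the side opposite Br8. The forecaster judged the approach to an unbranched carbon to be easy. The forecaster thought the three methyl groups would still leave a good nucleophile. It assumed that the double bond would act as an ordinary alkyl substituent, since it would stand out of conjugation with C1. The forecaster judged bromide to be a good leaving group. From these points the forecaster guessed a figure for the barrier above the complex of the two partners. For the geometry it expected C1-Br8 to be stretched noticeably at the transition state, since bromine is large and soft. The forecaster also guessed a length for the forming N5-C1. It expected the bond orders to be fairly symmetric. The forecaster pictured C1 as close to trigonal planar and concluded that the transition state should be central.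

Now the checks, one at a time. How many stages does the path have? The path runs in one stage. The two bonds need separate answers, and the departing bromine comes up for inspection now. The calculation places a C1-Br8 distance of 2.00 Å at the reactant end of the path and a C1-Br8 distance of 2.43 Å at the transition state. The forecast of 2.45 Å for C1-Br8 came out 0.02 Å too long, which counts as a hit.

And the incoming nitrogen? The computed path holds an N5-C1 distance of 1.52 Å at the product end of the path and an N5-C1 distance of 2.33 Å at the transition state. The forecast of 2.05 Å for N5-C1 came out 0.28 Å too short.

Lengths say where the atoms stand. What of the bonds themselves? The charges are IAO charges and the bond orders are of Wiberg's kind, in the IAO basis, at B3LYP-D3(BJ)/ma-def2-SVP (with p functions on hydrogen). The optimised structure carries a bond order of 0.27 for N5-C1 at the transition state and a bond order of 0.53 for C1-Br8. These bond orders are less symmetric than the forecaster expected. Each of these figures needs its two ends of the path for scale. N5-C1 stands at 29% of its change in bond order, and C1-Br8 stands at 45% of its change in bond order. The two forming and breaking bonds have made 37% of their change in bond order on average. The blind forecast that the transition state would be central does not hold: this is an early transition state.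

Where does the charge stand at that point? Three atoms have to be asked in turn. The leaving atom shows a charge of -0.16 e on Br8 at the reactant end of the path and a charge of -0.58 e on Br8 at the transition state. The carbon between the two bonds has a charge of -0.23 e on C1 at the reactant end of the path and a charge of -0.10 e on C1 at the transition state. The nitrogen has a charge of -0.25 e on N5 at the reactant end of the path and a charge of -0.15 e on N5 at the transition state. Counted per molecule, partner A has given up 0.23 e of charge at the transition state, and partner B has taken up 0.23 e of charge at the transition state.

That leaves the energy, and an energy means nothing until its terms are fixed. The level is ωB97M-V/def2-TZVP//B3LYP-D3(BJ)/ma-def2-SVP (with p functions on hydrogen) in a conductor-like polarizable continuum model of acetonitrile and the energies are given in electronic energy, unless something else is named; a barrier is counted from the complex of the two partners; the geometries were optimised in that medium too. How do the two ends of the path compare? The computed profile shows a reaction energy in electronic energy between the minima at the two ends of the path at ωB97M-V/def2-TZVP//B3LYP-D3(BJ)/ma-def2-SVP (with p functions on hydrogen) in a conductor-like polarizable continuum model of acetonitrile that comes to -27.5 kcal/mol.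

What does the saddle point cost, and which partner pays? Each partner must be deformed into its shape at the transition state, and the deformed pair then interact. The electronic distortion energy of partner B at B3LYP-D3(BJ)/ma-def2-SVP (with p functions on hydrogen) in a conductor-like polarizable continuum model of acetonitrile, 16.7 kcal/mol, is larger than that of partner A, 0.2 kcal/mol. Against that comes an electronic interaction energy of -11.0 kcal/mol between the two distorted partners at the transition state at B3LYP-D3(BJ)/ma-def2-SVP (with p functions on hydrogen) in a conductor-like polarizable continuum model of acetonitrile. The 0.2 kcal/mol of electronic energy to distort partner A, the 16.7 kcal/mol of electronic energy to distort partner B and the electronic interaction energy of -11.0 kcal/mol between them add up to the barrier of 5.9 kcal/mol in electronic energy above the separated molecules at B3LYP-D3(BJ)/ma-def2-SVP (with p functions on hydrogen) in a conductor-like polarizable continuum model of acetonitrile.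

One height is still to be asked for, the one that starts from the complex. The calculation arrives at a barrier in electronic energy above the complex of the two partners at ωB97M-V/def2-TZVP//B3LYP-D3(BJ)/ma-def2-SVP (with p functions on hydrogen) in a conductor-like polarizable continuum model of acetonitrile that comes to 13.7 kcal/mol. The blind forecast of 20.0 kcal/mol for the barrier in electronic energy above the complex of the two partners at ωB97M-V/def2-TZVP//B3LYP-D3(BJ)/ma-def2-SVP (with p functions on hydrogen) in a conductor-like polarizable continuum model of acetonitrile came out 6.3 kcal/mol too high.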